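What happens at the named atoms in `[BH3-:9][NH3+:7].COC[C:2](c1ccccc1Cl)=[O:6]>>[BH2:9][NH2:7].COC[C@@H:2](c1ccccc1Cl)[OH:6]`, and what barrier does this step carry? Two bonds form, H7-O6 and H9-C2, and two bonds break, H7-N7 and B9-H9. The step drawn here, read from left to right, is a transfer of two hydrogens from an amine borane to a carbonyl group.

The amine borane is a single boron-nitrogen unit. B9 bears three hydrogens, H9 among them, and carries the formal negative charge; N7 bears three hydrogens, H7 among them, and carries the formal positive charge. The other partner is a ketone. Its carbonyl carbon C2 is double-bonded to O6 and bears two carbon substituents: a methoxymethyl group and a benzene ring with a chlorine on the ring carbon next to the point of attachment. C2 bears no hydrogen as drawn, and O6 is bonded to C2 alone. The methoxy oxygen, the ring and the chlorine carry no labels, and none of their bonds is among those that change.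

H7 passes from N7 to O6, H9 passes from B9 to C2, and C2-O6 drops to a single bond. The organic product is an alcohol with a new stereocentre at C2, drawn with one defined configuration: C2 now bears the former H9, and O6 now bears the former H7 as its hydroxyl hydrogen. The other product is neutral, with B9 and N7 still joined to each other and each bearing two hydrogens.

The geometries come from B3LYP-D3(BJ)/def2-SVP; the barriers, electronic energies in the gas phase, count from the complex of the two partners. A complex of the two molecules lies 15.7 kcal/mol below them at B3LYP-D3(BJ)/def2-SVP, and the saddle point 3.7 kcal/mol below them: counted from the separated molecules the barrier would be negative, so the barriers here count from the complex. Keep basis-set superposition in mind: with a double-zeta basis, partners that sit close use each other's basis functions, so the complex and the saddle point both come out a few kcal/mol too low relative to the separated molecules. +2.6 kcal/mol: by so much this step's barrier moves from B3LYP-D3(BJ)/def2-SVP, 12.0 kcal/mol, to ωB97M-V/def2-TZVP, 14.6 kcal/mol. For that change the class's median is +3.4 kcal/mol over 155 steps computed alike; eight of ten lie between +2.4 kcal/mol and +4.3 kcal/mol; this step lies inside that span. Add the class's median to a barrier at B3LYP-D3(BJ)/def2-SVP: in eight of ten or more of these steps the sum lay within 1.0 kcal/mol of the barrier at ωB97M-V/def2-TZVP; on a next step of the class allow for as much. On this step itself 12.0 kcal/mol with the median added gives 15.4 kcal/mol, 0.8 kcal/mol from the 14.6 kcal/mol at ωB97M-V/def2-TZVP: within that allowance; with nothing added the two barriers lie 2.6 kcal/mol apart; this step is one of the 155 steps counted.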